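The forecaster pictured a ring of six atoms on seeing these two structures. You can draw them yourself before we go on. Partner A is `[H]/[N:1]=[C:9](/CO)[O:2]C`, which bears N1, O2, H1 and C9, and partner B is `[CH:5]#[C:7]C`, which bears C5 and C7. In partner A, C9 carries a methoxy group through O2 and is double-bonded to N1, which carries H1. In partner B, a triple bond joins C5 and C7, and C7 carries a methyl group. On the product side, a triple bond joins C9 and N1, and a double bond joins C5 and C7. So what has to happen? Two bonds must form, C5-H1 and C7-O2, and two must break, N1-H1 and C9-O2.

The forecaster reasoned that the ring would run through H1, N1, C9, O2, C7 and C5. What would make such a step costly? The forecaster reasoned that the linear triple bond of partner B would have to bend. It concluded that this hydrogen transfer would be a demanding one.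

Next, the forecaster turned to the shape of the saddle point. It expected the hydrogen to be partway across, with C5-H1 stretched past its final length. The forecaster thought that C7-O2 would form later and more loosely, since a heavy oxygen would be approaching a triple bond still largely intact. The forecaster concluded that the transition state would be central, because it expected a release of energy along with much reorganisation of bonds already under way.

Now open the calculation. The level is ωB97M-V/def2-TZVP//B3LYP-D3(BJ)/def2-SVP in the gas phase and the energies are given in electronic energy, unless something else is named; a barrier is counted from the separated molecules. What kind of path do you get? The path has a single stage. How high is the climb? The functional used for the geometry gives a barrier of 56.9 kcal/mol in electronic energy above the separated molecules at B3LYP-D3(BJ)/def2-SVP in the gas phase. The number to keep in mind is a barrier of 63.4 kcal/mol in electronic energy above the separated molecules at ωB97M-V/def2-TZVP//B3LYP-D3(BJ)/def2-SVP in the gas phase. The blind forecast of 38.0 kcal/mol for the barrier in electronic energy above the separated molecules at ωB97M-V/def2-TZVP//B3LYP-D3(BJ)/def2-SVP in the gas phase came out 25.4 kcal/mol too low.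

What does each partner pay on the way to the saddle point? The electronic distortion energy of partner A at B3LYP-D3(BJ)/def2-SVP in the gas phase, 31.2 kcal/mol, is smaller than that of partner B, 41.7 kcal/mol. Against these costs stands an electronic interaction energy of -16.1 kcal/mol between the two distorted partners at the transition state at B3LYP-D3(BJ)/def2-SVP in the gas phase.

Let us go to the geometry, and start with the bond that H1 is heading for. For scale, the finished bond gives C5-H1 at 1.09 Å at the product end of the path. Next comes C5-H1 at 1.61 Å at the transition state. The forecast of 1.40 Å for C5-H1 came out 0.21 Å too short.

What about the contact between O2 and C7? The finished bond comes to C7-O2 at 1.37 Å at the product end of the path. The optimised structure shows C7-O2 at 1.68 Å at the transition state. The forecast of 2.05 Å for C7-O2 came out 0.37 Å too long.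

And the two bonds that break? The reactant side offers N1-H1 at 1.02 Å at the reactant end of the path and C9-O2 at 1.36 Å. Then come N1-H1 at 1.15 Å at the transition state and C9-O2 at 1.62 Å.

For the next questions you need a definition: by bond order is meant the Wiberg bond order in the IAO basis, by charge the IAO charge, at B3LYP-D3(BJ)/def2-SVP. Which way does charge travel between the partners? Partner A has given up 0.19 e of charge at the transition state, and partner B has taken up 0.19 e of charge at the transition state. You can see it on the terminal carbon of partner B, which goes in with -0.26 e on C5 at the reactant end of the path and then shows -0.46 e on C5 at the transition state. Among the frontier orbitals, the gap from the HOMO of partner A to the LUMO of partner B at B3LYP-D3(BJ)/def2-SVP, 8.4 eV, is larger than the gap from the HOMO of partner B to the LUMO of partner A at B3LYP-D3(BJ)/def2-SVP, 7.7 eV.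

Now look at the bonds themselves. The bond order of C5-H1 at the transition state, 0.29, is smaller than that of C7-O2, 0.57. On the breaking side, the bond order of N1-H1 at the transition state, 0.60, and that of C9-O2, 0.63, are about the same. Two multiple bonds are in motion as well, with a bond order of 2.22 for C9-N1 at the transition state and a bond order of 2.12 for C7-C5.

How far has each bond travelled? Take the forming pair: C5-H1 stands at 30% of its change in bond order, and C7-O2 stands at 56% of its change in bond order. The forecaster's guess that C7-O2 would form later than C5-H1 does not hold. Now the breaking pair: N1-H1 stands at 35% of its change in bond order, and C9-O2 stands at 40% of its change in bond order. Compare the two bonds to the moving hydrogen: N1-H1 and C5-H1 are about equally far along at the transition state. And the step as a whole? The four forming and breaking bonds have made 40% of their change in bond order on average at the transition state. The blind forecast that the transition state would be central holds: the transition state is central.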